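`C=[C:6]([O:1]C)[N:9](CN)[NH2:2]`

Student: What does it do to the barrier for losing methanol if the aminomethyl group on N9 is swapped for a carbamoyl group?

Tutor: Start with the drawn structures. The aminomethyl member is `C=[C:6]([O:1]C)[N:9](CN)[NH2:2]` and the carbamoyl member is `C=[C:6]([O:1]C)[N:9](C(N)=O)[NH2:2]`. In each of them C6 carries the methoxy oxygen O1 and a terminal methylene group, and C6 is joined to N9. N9 in turn carries N2, the nitrogen that bears H2. The step is written `C=[C:6]([O:1]C)[N:9](CN)[NH2:2]>>[H]/[N:2]=[N+:9](\CN)[C-:6]=C.C[OH:1]` for one member and `C=[C:6]([O:1]C)[N:9](C(N)=O)[NH2:2]>>C[OH:1].[H]/[N:2]=[N+:9](\C(N)=O)[C-:6]=C` for its partner. O1-H2 forms, C6-O1 breaks and N2-H2 breaks. Methanol leaves, and the fragment left over is drawn with a positive formal charge on N9 and a negative one on C6. The varied group sits on N9, an atom next to C6 and to N2, the two atoms that lose a bond.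

What would one say from the structures alone? The forecaster reasoned that N9 must push its lone pair toward the breaking bond at C6 and take up positive charge. It reasoned that a saturated aminomethyl group would leave that lone pair free. The forecaster argued that the carbonyl of the carbamoyl group would tie up the lone pair in the reactant, and that it would withdraw from the nitrogen that becomes positive. It thought that the negative carbon would find no help from the amide. The forecaster expected the aminomethyl member to have the lower barrier by a clear gap.

A word on convention comes before any energy: barriers are counted from the minimum at the reactant end of the path; unless something else is named they are given in electronic energy, in the gas phase, at ωB97M-V/def2-TZVP//B3LYP-D3(BJ)/def2-SVP. On the order of the two members, the blind forecast that the aminomethyl member would have the lower barrier holds: the barrier in electronic energy above the minimum at the reactant end of the path at ωB97M-V/def2-TZVP//B3LYP-D3(BJ)/def2-SVP in the gas phase for the aminomethyl member, 68.4 kcal/mol, is lower than that for the carbamoyl member, 76.4 kcal/mol. The blind forecast of 6.0 kcal/mol for the gap by which the aminomethyl member would lie below the other, both barriers taken in electronic energy above the minimum at the reactant end of the path at ωB97M-V/def2-TZVP//B3LYP-D3(BJ)/def2-SVP in the gas phase, came out 2.0 kcal/mol too small, which counts as a hit. Stated from one member to its partner, the barrier in electronic energy above the minimum at the reactant end of the path at ωB97M-V/def2-TZVP//B3LYP-D3(BJ)/def2-SVP in the gas phase of the aminomethyl member lies 8.0 kcal/mol below that of the carbamoyl member.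

Now look at the two transition states. For the terms used, by bond order is meant the Wiberg bond order in the IAO basis, at B3LYP-D3(BJ)/def2-SVP. The proton H2 sits between N2 and O1, and its two bonds are the ones to ask about. O1-H2 and N2-H2 are about equally far along at the transition state of the aminomethyl member. Likewise, O1-H2 and N2-H2 are about equally far along at the transition state of the carbamoyl member. Along the path, the transition state is late in both members. Setting the members side by side, the two members are about the same in the mean share of their change in bond order that the three forming and breaking bonds have made, the share of its change in bond order that O1-H2 has made, the share of its change in bond order that C6-O1 has made, the share of its change in bond order that N2-H2 has made and the synchronicity, all at the transition state. As for where the step ends, the reaction energy in electronic energy between the minima at the two ends of the path at ωB97M-V/def2-TZVP//B3LYP-D3(BJ)/def2-SVP in the gas phase for the carbamoyl member, 66.5 kcal/mol, is higher than that for the aminomethyl member, 57.3 kcal/mol.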